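The 3-chlorophenyl member: `C[BH-:4](C)[N+:7](c1cccc(Cl)c1)=[CH2:8]>>C[B:4](C)[N:7](c1cccc(Cl)c1)[CH3:8]`. The (methoxycarbonyl)methyl member: `COC(=O)C[N+:7]([BH-:4](C)C)=[CH2:8]>>COC(=O)C[N:7]([B:4](C)C)[CH3:8]`. Each of the two reactions drawn here, read from left to right, is a hydride shift from boron to carbon in the Lewis adduct of a borane and an imine.

The single change between the two structures is the group on N7: a benzene ring with chlorine meta to N7 in the 3-chlorophenyl member, and a methylene carbon bearing a methyl ester in the (methoxycarbonyl)methyl member. The rest of each reactant is the same. N7 carries a positive formal charge, is double-bonded to the terminal methylene carbon C8, and is single-bonded to B4. B4 carries a negative formal charge and bears two methyl groups and the hydrogen H4. In both members, H4 shifts from B4 to C8: H4-C8 forms, B4-H4 breaks, and C8-N7 drops to a single bond. The varied group is attached directly to N7, an end of C8-N7. Its attached carbon lies one bond from N7 and two bonds from each of B4 and C8, the atoms between which H4 shifts. The group keeps all its own bonds. Each product is neutral, with three-coordinate boron at B4 bearing two methyl groups. N7 bears B4, the varied group, and a methyl group made up of C8 and the former H4.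

A barrier means, for both members, the height above the reactant at its lowest located minimum; gaps of 1.0 kcal/mol or less are left uncalled; all barriers here are electronic energies from one level, B3LYP-D3(BJ)/def2-SVP; one set of geometries, from the gas phase, serves both media. The 3-chlorophenyl member comes to a barrier of 24.6 kcal/mol in the gas phase, the (methoxycarbonyl)methyl member to one of 27.3 kcal/mol; the gap is 2.7 kcal/mol, and the lower barrier is the 3-chlorophenyl member's. In a conductor-like polarizable continuum model of toluene one finds a barrier of 25.6 kcal/mol for the 3-chlorophenyl member and of 28.7 kcal/mol for the (methoxycarbonyl)methyl member; between the two lies a gap of 3.1 kcal/mol, the 3-chlorophenyl member being the lower. The barriers move by +1.0 kcal/mol for the 3-chlorophenyl member and by +1.4 kcal/mol for the (methoxycarbonyl)methyl member between the gas phase and the conductor-like model of toluene: the gap (the (methoxycarbonyl)methyl member's barrier less the 3-chlorophenyl member's) goes from +2.7 kcal/mol to +3.1 kcal/mol and so moves by 0.4 kcal/mol. Taking the counted pairs of the class together, 115 pairs of 80 reactions, 1.4 kcal/mol is the median size of a barrier's move and 0.3 kcal/mol that of a gap's; eight of ten gaps move by 0.6 kcal/mol or less; where the gap is called in the gas phase, in 75 pairs, the order holds in the conductor-like model of toluene in 71, turns in none and is too close to call in 4; this pair is one of those counted. If a further pair of this class is in question, the gap in the gas phase stands for the gap in the conductor-like model of toluene, give or take 0.6 kcal/mol in eight cases of ten; the barriers themselves move at least twice as far: 1.4 kcal/mol in the median against 0.3 kcal/mol; what is counted is what the change of medium does to a pair's gap, not the error of the continuum model. For this pair the gap's move is 0.4 kcal/mol: within the 0.6 kcal/mol that covers eight cases of ten; the order of the two holds, with the 3-chlorophenyl member the lower in the gas phase as in the conductor-like model of toluene.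

How often such an estimate holds was counted on some computed cases of the class; for further cases it may hold less often.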